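The forecaster was given the two drawn structures, the list of bonds that change, and the level and medium of the calculation; it was given no geometry of the saddle point and no energy. The step in question is `C#[C:3][C:2](C)(C[CH:6]=[O:7])[OH:9]>>C#[C:3][CH:6](C[C:2](C)=[O:9])[OH:7]`. In the reactant `C#[C:3][C:2](C)([OH:9])C[CH:6]=[O:7]`, C2 carries a methyl group, the hydroxyl group made of O9 and H9, the ethynyl group through C3, and a methylene group that links it to the aldehyde carbon C6. In the product `C#[C:3][CH:6]([OH:7])C[C:2](C)=[O:9]`, the ethynyl group stands on C6, which now bears the hydroxyl group made of O7 and the former H9, and C2 is the carbon of a methyl ketone. Between the two pictures C2-C3 breaks and O9-H9 breaks, C6-C3 forms and O7-H9 forms. C6-O7 drops to a single bond, and C2-O9 rises to a double bond. The six reacting atoms C2, C3, C6, O7, H9 and O9 close a ring at the transition state.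

The forecaster reasoned that the ethynyl carbon could bridge C2 and C6 while keeping partial bonding to both. It thought that the triple bond would stabilise negative charge building up on C3, and that the methyl group on C2 would help the forming ketone. It argued that the hydrogen transfer and the carbon transfer should reinforce each other. Against this, the forecaster judged that breaking a carbon-carbon single bond in a cyclic arrangement without a catalyst should be costly, and its estimate of the barrier was expected to reflect both considerations. The forecaster assumed that the two sides would be nearly balanced in energy. From that balance it inferred that the transition state should be central, that C2-C3 would be stretched there, and that H9 would be roughly shared between the two oxygen atoms.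

The geometry comes next. At the saddle point the calculation gives lengths of 2.13 Å for C2-C3 and 1.08 Å for O9-H9 and 1.95 Å for C6-C3 and 1.45 Å for O7-H9 at the transition state. For what follows on bonding, charges are IAO charges and bond orders are Wiberg bond orders in the IAO basis, at B3LYP-D3(BJ)/def2-SVP on the data set's geometries. On the two bonds that break: the bond order of O9-H9 at the transition state, 0.59, is larger than that of C2-C3, 0.33. On the two bonds that form: the bond order of O7-H9 at the transition state, 0.27, is smaller than that of C6-C3, 0.48. By both length and bond order, H9 remains more on O9 than the forecast of a roughly shared hydrogen implied. Expressed as shares of each bond's change, C2-C3 stands at 67% of its change in bond order at the transition state, and C6-C3 stands at 47% of its change in bond order. For the hydrogen, O9-H9 and O7-H9 are about equally far along at the transition state. Averaged over the ring, the four forming and breaking bonds have made 43% of their change in bond order on average at the transition state. The two carbon-oxygen bonds show a C6-O7 bond order of 1.46 and a C2-O9 bond order of 1.37. The charges that the calculation gives include -0.24 e on C3 and 0.40 e on C2.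

The energies need a convention: barriers are counted from the reactant as the data set optimised it on its own; unless something else is named they are given in electronic energy, in the gas phase, at B3LYP-D3/TZVP. The saddle point and the energies, at B3LYP-D3/TZVP, come from the RGD1 data set, which assigned the saddle point to this reaction with a trained classifier and reports no path followed from it at a DFT level; ours, on the data set's geometries, are the bond orders and charges, at B3LYP-D3(BJ)/def2-SVP. The data set lists this step in the opposite direction: the side told here as the reactant is the one that it lists as the product, and the barrier told here is counted from the data set's own energies of the saddle point and of that side. For the step as told, the calculation gives a barrier of 53.1 kcal/mol in electronic energy at B3LYP-D3/TZVP in the gas phase (above the reactant as the data set optimised it on its own). The balance between the two sides is a reaction energy in electronic energy at B3LYP-D3/TZVP in the gas phase (between the molecules of the two sides, each as the data set optimised it on its own) that comes to -5.9 kcal/mol. At this level the step is more downhill than the near balance that the forecaster assumed. For the back reaction the calculation gives a reverse barrier in electronic energy at B3LYP-D3/TZVP in the gas phase (above the product as the data set optimised it on its own) that comes to 59.0 kcal/mol.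

The verdicts can now be taken item by item. On the height of the barrier: the blind forecast of 36.0 kcal/mol for the barrier in electronic energy at B3LYP-D3/TZVP in the gas phase (above the reactant as the data set optimised it on its own) lies 17.1 kcal/mol under the calculated value. On the position of the saddle point: the blind forecast that the transition state would be central holds: the saddle point is central. On the breaking carbon-carbon bond: the blind forecast of 2.10 Å for C2-C3 at the transition state is 0.03 Å shorter than the calculated value and counts as a hit. On the forming bond to hydrogen: the forecast of 1.25 Å for O7-H9 is 0.20 Å shorter than the calculated value.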